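Two new bonds have to be made in `CC/[CH:4]=[N+:3](/C)[O-:9].C/[CH:2]=[CH:1]/OC(F)(F)F>>CC[C@H:4]1[N:3](C)[O:9][C@@H:1](OC(F)(F)F)[C@@H:2]1C`: C4-C2 and O9-C1. C4 is the carbon that carries the ethyl group, and it is joined by a double bond to N3. N3 bears a methyl group and the formal positive charge, and O9, bonded to N3, bears the formal negative charge. In the other molecule, C1 and C2 share the double bond; C1 carries the trifluoromethoxy group and C2 a methyl group. C4-N3 drops to a single bond, and so does C2-C1. The drawn product holds a ring of five atoms: C4, N3, O9, C1 and C2.

The step drawn here, read from left to right, is a 1,3-dipolar cycloaddition of a nitrone to an alkene.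

How high is the saddle point between the two sides? The saddle point and the minima on both sides were optimised at B3LYP-D3(BJ)/def2-SVP. At the saddle point the reacting atoms form a ring of five atoms, and the transition state is endo, with the methyl group on the alkene as the reference group. The level is B3LYP-D3(BJ)/def2-SVP in the gas phase, the energies are given in electronic energy and a barrier is counted from the separated molecules, unless something else is named. For this step the calculation gives a barrier of 9.2 kcal/mol above the separated molecules, in electronic energy at B3LYP-D3(BJ)/def2-SVP in the gas phase.

What becomes of that number at other levels, each one a single point on the same set of geometries? Take the two levels with the basis set of the optimisation first, then the two with other basis sets.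

The first of these single points yields a barrier of 18.8 kcal/mol above the separated molecules, in electronic energy at B3LYP/def2-SVP//B3LYP-D3(BJ)/def2-SVP in the gas phase. The second yields a barrier of 11.4 kcal/mol above the separated molecules, in electronic energy at ωB97X-D/def2-SVP//B3LYP-D3(BJ)/def2-SVP in the gas phase. The third assigns the step a barrier of 10.6 kcal/mol above the separated molecules, in electronic energy at M06-2X/6-31G(d)//B3LYP-D3(BJ)/def2-SVP in the gas phase. The fourth assigns it a barrier of 15.3 kcal/mol above the separated molecules, in electronic energy at ωB97M-V/def2-TZVP//B3LYP-D3(BJ)/def2-SVP in the gas phase.

What separates the two ends of the step, the reactants and the ring? The optimised structures carry a -34.0 kcal/mol reaction energy between the separate, relaxed molecules of the two sides, in electronic energy at B3LYP-D3(BJ)/def2-SVP in the gas phase. In the same order as before, the single points come to a -25.2 kcal/mol reaction energy between the separate, relaxed molecules of the two sides, in electronic energy at B3LYP/def2-SVP//B3LYP-D3(BJ)/def2-SVP in the gas phase. Next stands a -41.4 kcal/mol reaction energy between the separate, relaxed molecules of the two sides, in electronic energy at ωB97X-D/def2-SVP//B3LYP-D3(BJ)/def2-SVP in the gas phase. The third entry is a -44.6 kcal/mol reaction energy between the separate, relaxed molecules of the two sides, in electronic energy at M06-2X/6-31G(d)//B3LYP-D3(BJ)/def2-SVP in the gas phase. The fourth is a -38.0 kcal/mol reaction energy between the separate, relaxed molecules of the two sides, in electronic energy at ωB97M-V/def2-TZVP//B3LYP-D3(BJ)/def2-SVP in the gas phase.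

That leaves the saddle point once more: how large is each shift against the level of the optimisation? The order of the levels stays as it was.

In electronic energy in the gas phase, the change from B3LYP-D3(BJ)/def2-SVP to B3LYP/def2-SVP//B3LYP-D3(BJ)/def2-SVP raises the barrier, counted from the separated molecules, by 9.6 kcal/mol. For the second single point, in electronic energy in the gas phase, the change from B3LYP-D3(BJ)/def2-SVP to ωB97X-D/def2-SVP//B3LYP-D3(BJ)/def2-SVP raises the barrier, counted from the separated molecules, by 2.2 kcal/mol. Turning to the other basis sets, in electronic energy in the gas phase, the change from B3LYP-D3(BJ)/def2-SVP to M06-2X/6-31G(d)//B3LYP-D3(BJ)/def2-SVP raises the barrier, counted from the separated molecules, by 1.4 kcal/mol. Finally, in electronic energy in the gas phase, the change from B3LYP-D3(BJ)/def2-SVP to ωB97M-V/def2-TZVP//B3LYP-D3(BJ)/def2-SVP raises the barrier, counted from the separated molecules, by 6.1 kcal/mol.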